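In `C[Si](C)(C)[C:4](=[CH2:1])[CH-:8][N+:5]#[C:3]C>>C[Si](C)(C)[C:4]1=[CH:8][N:5]=[C:3](C)[CH2:1]1`, one bond has to be made and none has to be broken outright: C3-C1 forms between the methylene end of the vinyl group and the nitrile carbon, and in the same step C3-N5 drops from a triple to a double bond, C4-C1 drops to a single bond and C8-C4 rises to a double bond. The reactant is an open chain in which C1, C4, C8, N5 and C3 are joined in that sequence. It carries two formal charges, positive on N5 and negative on C8. C8 bears one hydrogen and stands between N5 and C4. C3 bears a methyl group, C4 bears a trimethylsilyl group, and C1 bears two hydrogens. The product is neutral, and what is new in it is a ring of five atoms, four of carbon and one of nitrogen. C1 is now a ring methylene group and C3 an imine carbon, while C8 and C4 are the two alkene carbons of the ring. The numbers of 53 reactions of our own computing, each, as drawn, a 1,5-electrocyclisation of a C-vinyl nitrile ylide, stand together on a card (a summary in numbers, counted over reactions of one class) of this reaction's class; they all start from a nitrile ylide with a prop-1-en-2-yl group on the carbanion carbon and a carbon group on the nitrile carbon, a C-vinyl nitrile ylide with methyl on the nitrile carbon and a group on the inner carbon of the vinyl group or a C-vinyl nitrile ylide with a para-substituted phenyl ring on the nitrile carbon. All energies here are electronic, at ωB97M-V/def2-TZVP//B3LYP-D3(BJ)/def2-SVP in the gas phase, and a barrier is measured from the minimum at the reactant end of the path. The card's median barrier is 9.9 kcal/mol, and eight of ten of its barriers lie between 9.1 kcal/mol and 10.8 kcal/mol. On its own members, one left out at a time, the card's estimate errs by 0.6 kcal/mol on the mean and stays within two kcal/mol for 100% of them. For this reaction the estimate, the median of the other members, is 9.9 kcal/mol. Computed for this reaction itself, the barrier is 8.6 kcal/mol. Of the card's barriers eight in ten fill a range, and this one lies under its lower end. At 1.3 kcal/mol too high, the estimate's miss is larger than the card's mean error of 0.6 kcal/mol. At the saddle point, eight of ten of the card's reactions show C3-C1 at 2.43 Å to 2.46 Å; estimate 2.45 Å, calculation 2.46 Å.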